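Which groups sit on the reacting carbons? In `C/[C:5](N)=[C:8](N)/[CH:2]=[CH:6]/N>>C[C:5]1(N)[CH:6](N)[CH:2]=[C:8]1N`, C5 carries a methyl group and an amino group, C8 an amino group, C6 an amino group and a hydrogen, and C2 a hydrogen.

In this step, as in every member of its class, a carbon-carbon bond forms, a carbon-carbon single bond becomes a double bond and two carbon-carbon double bonds become single bonds; the members are steps that start from one molecule, all from a public data set and recomputed here.

Of a structure only the changing bonds, and which of them have an atom in common, decide on membership; 10 non-hydrogen atoms is the largest member's size.

What is the reactant? It is an open-chain diene whose four carbons run C5, C8, C2, C6. Two double bonds, C8-C5 and C2-C6, flank the single bond C8-C2. The methyl carbon is the one carbon outside this chain, and all three amino groups stand directly on it.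

Which bonds change? The two ends of the chain are joined: C5-C6 forms. C8-C5 drops to a single bond, C2-C6 drops to a single bond, and C8-C2 rises to a double bond.

What is new in the product? It is a cyclobutene: a four-membered carbon ring has closed, and its one double bond is C8-C2, with the amino group on C8. C5 is now a saturated ring carbon bearing the methyl and amino groups. C6 is a saturated ring carbon bearing an amino group and a hydrogen.

The two barriers told here count from the minimum at the reactant end of the path; in this class one molecule passes through the saddle point; all at B3LYP-D3(BJ)/def2-SVP in the gas phase, the geometries and harmonic frequencies too.

To the electronic barrier is added the change in zero-point energy, the energy that a molecule's vibrations keep even at absolute zero.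

-1.6 kcal/mol: that is the correction of this step, whose barrier is 37.9 kcal/mol in electronic energy and 36.3 kcal/mol with zero-point energy.

In the 344 steps counted for this class the median correction is -1.3 kcal/mol, four in five from -1.8 kcal/mol to -0.8 kcal/mol; this step's correction lies inside that range.

On a further step of the class take 1.3 kcal/mol off the electronic barrier and keep a margin of 0.5 kcal/mol: that held in at least four of five counted steps.

Tried on this step: 37.9 kcal/mol with 1.3 kcal/mol taken off comes to 36.6 kcal/mol; the calculation gives 36.3 kcal/mol: 0.3 kcal/mol off, inside the margin.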